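The groups on the reacting atoms can be read directly from the drawing of `Fc1ccc(/[CH:3]=[CH:7]/[CH2:6][O:8][C:2](C(Cl)(Cl)Cl)=[NH:1])cc1>>Fc1ccc([C@@H:3]([NH:1][C:2](C(Cl)(Cl)Cl)=[O:8])[CH:7]=[CH2:6])cc1`. At one end of the reacting chain, C3 carries a hydrogen and a phenyl ring with fluorine at its para position, and a double bond joins it to C7. C7 carries a hydrogen and is bonded to C6, a methylene carbon. C6 is bonded to O8, and O8 to C2, the central carbon of the imidate unit. C2 bears a trichloromethyl group and is joined by a double bond to N1, which carries one hydrogen. The reactant is an imidate with a substituted allyl group on its oxygen. The atoms N1, C2, O8, C6, C7 and C3 make up the ring in which the bonds change. Across this ring a new bond N1-C3 forms, and O8-C6 breaks. In the same step C2-O8 rises to a double bond and N1-C2 drops to a single bond, while C6-C7 rises to a double bond and C7-C3 drops to a single bond. The product is an amide, with O8 now the carbonyl oxygen on C2. C3 now bears nitrogen in place of its π bond to C7 and is a stereocentre, drawn in one configuration, with C7 and C6 forming a terminal vinyl group on it.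

Of this reaction's class 39 reactions are computed by us and summarised on a card (the numbers of one class's reactions, counted together); each is, as drawn, a [3,3]-sigmatropic rearrangement of an allylic imidate to an amide (the Overman type); without exception they start from an allyl trifluoroacetimidate with an (E) aryl or hetaryl group, or a (Z) aryl or hetaryl group on the far end carbon of the allyl part, or an allyl trichloroacetimidate with an (E) aryl or hetaryl group on the far end carbon of the allyl part; the card takes, of each reaction, the path that passes through a chair-shaped saddle point. All energies here are electronic, at ωB97M-V/def2-TZVP//B3LYP-D3(BJ)/def2-SVP in the gas phase, and a barrier is measured from the minimum at the reactant end of the path. Half of the card's barriers lie under 32.5 kcal/mol, half over it; the middle eight tenths reach from 28.1 kcal/mol to 35.8 kcal/mol. The card's test on itself: each member is left out in turn and given the median of the others; the mean absolute error is 3.2 kcal/mol, and 10% of the estimates lie within two kcal/mol. The other members' median gives this reaction 32.3 kcal/mol. This reaction's calculated barrier is 34.6 kcal/mol. Of the card's barriers eight in ten fill a range, and this one lies inside it. The estimate is 2.3 kcal/mol too low; this miss is smaller than the card's mean error, 3.2 kcal/mol. At the saddle point, N1-C3 spans 2.23 Å to 2.30 Å over the card's middle eight tenths, is estimated at 2.26 Å and calculated at 2.27 Å; O8-C6 spans 2.05 Å to 2.11 Å over the card's middle eight tenths, is estimated at 2.07 Å and calculated at 2.07 Å.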